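In `C=C(C)C(N)[C:2](O)=[O:9].[H][H]>>C=C(C)C(N)[CH:2](O)[OH:9]`, the bonds to be made are C2-Ha and O9-Hb, and the bond to be broken is Hb-Ha. The bonds that change in this step: a carbon-hydrogen bond forms, a hydrogen-oxygen bond forms, a hydrogen-hydrogen bond breaks and a carbon-oxygen double bond becomes a single bond; the members of its class, steps that start from two molecules, drawn from a public data set and recomputed here, share this pattern. The sorting looks at the changing bonds and at which of them share an atom, at nothing beyond in the molecules; the members hold up to 9 non-hydrogen atoms. One reactant, `C=C(C)C(N)[C:2](=[O:9])O`, is a carboxylic acid with an amino group on the carbon next to the acid carbon C2. That neighbouring carbon also bears one hydrogen and an alkene carbon, which carries a methyl group and a terminal methylene group. C2 is bonded to that neighbouring carbon, a hydroxyl oxygen and the carbonyl oxygen O9. Neither C2 nor O9 bears a hydrogen as drawn: the one hydrogen of the acid group stands on the hydroxyl oxygen. The other reactant, `[H][H]`, is molecular hydrogen, and its two atoms, Ha and Hb, are bonded only to each other. C2-O9 drops to a single bond. At the saddle point C2, O9, Hb and Ha form a ring of four atoms. The product, `C=C(C)C(N)[CH:2](O)[OH:9]`, is a geminal diol: C2 now bears Ha and two hydroxyl groups, and the new hydroxyl group consists of O9 and Hb. Counted from the separated molecules: electronic energies, gas phase, geometries from B3LYP-D3(BJ)/def2-SVP throughout. The barrier of this step: 66.9 kcal/mol at B3LYP-D3(BJ)/def2-SVP; 69.3 kcal/mol at ωB97M-V/def2-TZVP; the move, +2.4 kcal/mol. Of its class 44 steps are computed alike: for them that move has a median of +2.1 kcal/mol, and eight of ten lie between +0.9 kcal/mol and +3.1 kcal/mol: this step lies inside that span. The barrier at B3LYP-D3(BJ)/def2-SVP with the class's median added came within 1.2 kcal/mol of the barrier at ωB97M-V/def2-TZVP in eight of ten or more of these steps: allow for as much on a next step of the class. For this step the sum of 66.9 kcal/mol and the median is 69.0 kcal/mol; the barrier at ωB97M-V/def2-TZVP is 69.3 kcal/mol, 0.3 kcal/mol away, within the allowance; without the median the distance is 2.4 kcal/mol. This step belongs to the 44 steps counted.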